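Let us begin with what the forecaster had in front of it: the structures, the bonds that change, the level and the medium. What it lacked was every number of the calculation. Here is the step on the board: `C([CH2:9][Br:5])CC[N:8]1[C@](CO[C@@H](c2cc(C(F)(F)F)cc(C(F)(F)F)c2)C)(c2ccccc2)CC[C@H](N2C(=O)CCC2)C1>>[N+:8]12([C@](c3ccccc3)(CC[C@H](N3C(=O)CCC3)C1)CO[C@@H](c1cc(C(F)(F)F)cc(C(F)(F)F)c1)C)[CH2:9]CCC2.[Br-:5]`. The drawing shows a cyclisation in which an amine expels bromide from its own chain.

Look at the left side. N8 is a ring nitrogen and carries a chain of four carbons. The terminal carbon of that chain is C9, and C9 bears Br5. On the right side N8-C9 forms and C9-Br5 breaks. The product has one new five-membered ring. N8 bears a formal positive charge there, and Br5 stands apart as bromide.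

Now we retell the forecast. The forecaster reasoned that a neutral molecule giving a cation and an anion makes charge separation the main feature. With nothing to stabilise the developing charges, the transition state should be late and strongly polar. The forecaster thought the short tether would keep nitrogen, carbon and bromine from a perfectly linear arrangement. The quaternary carbon next to the nitrogen should raise the barrier slightly. The forecaster judged the amine a good donor, and it thought the departing bromide might gain from contacts with nearby hydrogens. The forecaster concluded that the barrier should come from this balance. It expected the carbon-bromine bond to be stretched well beyond its normal length at the saddle point. It expected the forming bond to be clearly longer than the final one.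

Now the calculation. The source of both energies and geometries is OrbMol v2, which is a neural network potential. Barriers count from the minimum at the start of the path, as gas-phase electronic energy, where nothing else is named.

Energies come next. For the whole step we note a 7.7 kcal/mol reaction energy from the first minimum to the last, with the products still together as an ion pair. For the climb itself we write down a barrier of 29.0 kcal/mol. The blind guess of 24.0 kcal/mol for the barrier lay 5.0 kcal/mol too low. The path was followed from one starting conformer.

Next we turn to the two bonds. Wiberg bond orders are those of GFN2-xTB. How far has each bond come at the transition state? The calculation returns an N8-C9 bond order of 0.37 in the transition structure beside a C9-Br5 bond order of 0.48.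

Now the lengths, and we take the breaking bond now. On the board go C9-Br5 measuring 1.96 Å at the reactant end and C9-Br5 measuring 2.59 Å at the saddle. The guess of 2.60 Å for C9-Br5 ended up 0.01 Å too long.

The forming bond remains. Here we write N8-C9 measuring 1.55 Å at the end of the path and N8-C9 measuring 2.01 Å at the saddle point. The forecast of 2.05 Å for N8-C9 turned out 0.04 Å too long. The potential imitates ωB97M-V with def2-TZVPD. The reaction energy is uphill only because nothing solvates the ions in the gas phase: in a polar solvent such a ring closure runs downhill, to the ammonium salt.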